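Start with what is on the drawing. Both reactions use the same partner, `C=C/[CH:5]=[N+:9](/[CH2-:8])C`, which has a vinyl group on C5, a methyl group on N9 and a bare methylene end at C8. The alkyne is either `C[C:7]#[C:6]CC#N` or `C[C:7]#[C:6]c1ccoc1`. Each alkyne has a methyl group on C7. The only difference is the group on C6: a cyanomethyl group in one, a 3-furyl ring in the other. Here is the cyanomethyl case as drawn: `C=C/[CH:5]=[N+:9](\C)[CH2-:8].C[C:7]#[C:6]CC#N>>C=C[C@@H:5]1[N:9](C)[CH2:8][C:7](C)=[C:6]1CC#N`. The 3-furyl case is drawn the same way: `C=C/[CH:5]=[N+:9](\C)[CH2-:8].C[C:7]#[C:6]c1ccoc1>>C=C[C@H:5]1[N:9](C)[CH2:8][C:7](C)=[C:6]1c1ccoc1`. Two bonds form, C5-C6 and C8-C7, and a ring of five atoms closes. C5-N9 drops to a single bond. The changed group sits right on an atom that gains a bond. In the cyanomethyl group a saturated carbon stands between the cyano group and C6, while the 3-furyl ring is bonded straight to C6.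

From these structures the forecaster reasoned that the 3-furyl ring would be conjugated with the triple bond. It reasoned that the ring could take up charge building at C6 and should steady the transition state. The cyanomethyl group was thought to act only through an inductive pull across the saturated carbon. The forecaster pictured that alkyne as a sluggish partner for this dipole. The forecaster expected the 3-furyl member to have the lower barrier and guessed the size of the gap.

Unless the sentence names something else, read every energy as electronic energy at ωB97M-V/def2-TZVP on geometries from B3LYP-D3(BJ)/def2-SVP in the gas phase and every barrier as measured from the separated molecules. On the order of the two members, the blind forecast that the 3-furyl member would have the lower barrier does not hold: the barrier in electronic energy above the separated molecules at ωB97M-V/def2-TZVP//B3LYP-D3(BJ)/def2-SVP in the gas phase for the 3-furyl member, 2.1 kcal/mol, is higher than that for the cyanomethyl member, -1.2 kcal/mol. The blind forecast of 2.0 kcal/mol for the gap by which the 3-furyl member would lie below the other, both barriers taken in electronic energy above the separated molecules at ωB97M-V/def2-TZVP//B3LYP-D3(BJ)/def2-SVP in the gas phase, came out 5.3 kcal/mol too large. In the calculation, the barrier in electronic energy above the separated molecules at ωB97M-V/def2-TZVP//B3LYP-D3(BJ)/def2-SVP in the gas phase of the cyanomethyl member lies 3.3 kcal/mol below that of the 3-furyl member. A second pair of barriers sits beside these: the barrier in electronic energy above the separated molecules at B3LYP-D3(BJ)/def2-SVP in the gas phase for the cyanomethyl member, -3.7 kcal/mol, is lower than that for the 3-furyl member, -1.4 kcal/mol.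

What differs between the two transition states? The varied group stands on C6. The next bond to ask about is C5-C6. C5-C6 at the transition state of the 3-furyl member, 2.74 Å, is longer than that bond at the transition state of the cyanomethyl member, 2.55 Å. The other new bond ends on C7, the alkyne carbon with the methyl group. C8-C7 at the transition state of the cyanomethyl member, 2.36 Å, is longer than that bond at the transition state of the 3-furyl member, 2.32 Å. Read within each member, C5-C6 at the transition state of the cyanomethyl member, 2.55 Å, is longer than C8-C7, 2.36 Å, and C5-C6 at the transition state of the 3-furyl member, 2.74 Å, is longer than C8-C7, 2.32 Å.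

Charges are worth a look at the four carbons that gain bonds. Bond orders are Wiberg bond orders in the IAO basis and charges are IAO charges, at B3LYP-D3(BJ)/def2-SVP. Across the pair, the two members are about the same in the charge on C5, the charge on C8, the charge on C6 and the charge on C7, all at the transition state. As for where each sits on the path, the transition state is early in both members.

The step ends at the ring products, `C=C[C@H]1C(CC#N)=C(C)CN1C` from the cyanomethyl alkyne and `C=C[C@@H]1C(c2ccoc2)=C(C)CN1C` from the 3-furyl alkyne. The reaction energy in electronic energy between the separate, relaxed molecules of the two sides at ωB97M-V/def2-TZVP//B3LYP-D3(BJ)/def2-SVP in the gas phase for the cyanomethyl member, -85.6 kcal/mol, is lower than that for the 3-furyl member, -82.0 kcal/mol.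

Does the C5-C6 distance at the transition state go along with the barrier in this pair?

In this pair the lower barrier in electronic energy above the separated molecules at ωB97M-V/def2-TZVP//B3LYP-D3(BJ)/def2-SVP in the gas phase goes with the shorter C5-C6 distance at the transition state.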